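`CO[CH:8]=[CH2:4].CC(C)[C:5](=[O:6])[O:3][OH:2]`

Let me read the drawing. A methoxy group sits on C8, and C8 is doubly bonded to C4. C4 is the methylene end of that double bond. In the other molecule an isopropyl group sits on C5. C5 also carries the carbonyl oxygen O6 and the oxygen O3. O3 links C5 to O2, and O2 carries H2. I write the step out: `CO[CH:8]=[CH2:4].CC(C)[C:5](=[O:6])[O:3][OH:2]>>CO[C@H:8]1[CH2:4][O:2]1.CC(C)[C:5]([OH:6])=[O:3]`. As drawn, from left to right, this step is an epoxidation of an alkene by a peracid (the Prilezhaev reaction). Now the bonds. C4-O2 forms and C8-O2 forms, so O2 ends up on both carbons. O2-O3 breaks. O2-H2 breaks and H2-O6 forms, so H2 ends up on O6. That much I can commit to from the drawing alone.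

Next comes the forecast made from these structures. The forecaster reasoned that the methoxy group on C8 would make the double bond strongly nucleophilic. The forecaster expected O2 to attack C4 as the electron-rich end. The forecaster reasoned that oxygen transfer should be cheap for so electron-rich an alkene. The forecaster assumed a strongly exothermic reaction, so the transition state should come early. The forecaster thought the proton would move only once O2 was largely bonded to carbon. That would put C4-O2 ahead of O2-H2 along the path. The forecaster concluded that the path would run in two stages, with oxygen transfer coming first and proton relocation afterwards.

Now the calculation, and I fix my terms. The level is B3LYP-D3(BJ)/def2-SVP in the gas phase, the energies are given in electronic energy and a barrier is counted from the complex of the two partners, unless something else is named. The bond orders are of Wiberg's kind, in the IAO basis.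

I watch O2 and its links to C4, C8, H2 and O3. 2% into the stretch of the path in which the bonds change, the electronic energy at B3LYP-D3(BJ)/def2-SVP in the gas phase stands at 9.4 kcal/mol above the complex of the two partners; C4-O2 is 2.36 Å long (bond order 0.08), C8-O2 is 2.60 Å long (0.04), H2-O6 is 1.75 Å long (0.09), O2-H2 is 0.99 Å long (0.76), O2-O3 is 1.54 Å long (0.86).

Where does the transition state lie? The transition state is reached at 26% of the stretch of the path in which the bonds change. I go back to the same atoms there. 26% into the stretch of the path in which the bonds change, the electronic energy at B3LYP-D3(BJ)/def2-SVP in the gas phase stands at 16.0 kcal/mol above the complex of the two partners; C4-O2 is 2.02 Å long (bond order 0.36), C8-O2 is 2.37 Å long (0.14), H2-O6 is 1.67 Å long (0.13), O2-H2 is 1.00 Å long (0.74), O2-O3 is 1.83 Å long (0.51).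

How high is the climb to that point? The calculation gives a barrier that comes to 26.6 kcal/mol in electronic energy above the complex of the two partners at ωB97M-V/def2-TZVP//B3LYP-D3(BJ)/def2-SVP in the gas phase. Beside it stands a barrier that comes to 16.0 kcal/mol in electronic energy above the complex of the two partners at B3LYP-D3(BJ)/def2-SVP in the gas phase. The blind forecast of 13.0 kcal/mol for the barrier in electronic energy above the complex of the two partners at B3LYP-D3(BJ)/def2-SVP in the gas phase turned out 3.0 kcal/mol too low.

How far have the bonds moved at that point? The blind forecast that the transition state would be early holds: at the transition state the several forming and breaking bonds stand, on average, at 23% of their change in bond order; under 40% counts as early and over 60% as late, so it is early; the per cent of the stretch measures something else, the place on the way.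

On to the sequence at O2: the blind forecast that C4-O2 would change before O2-H2 along the path holds: along the path O2-H2 lags behind C4-O2.

Do the bonds change together or one after the other? The forecast that the path would run in two stages does not hold: along the path the bonds change in one stage.

What of C4-O2 and C8-O2, the two bonds from O2 to carbon? C4-O2 is half changed at 32% of the stretch of the path in which the bonds change. C8-O2 is half changed at 76% of that stretch.

And what of H2? Along the path H2-O6 and O2-H2 change together.

The path goes on beyond the point at 26% of the stretch of the path in which the bonds change: the energy there is still 69.2 kcal/mol above the minimum at the product end of the path. The step comes with a reaction energy that comes to -53.2 kcal/mol in electronic energy between the minima at the two ends of the path at B3LYP-D3(BJ)/def2-SVP in the gas phase.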